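I start with what is drawn. One partner is `[O:4]=[CH2:8]`: a carbonyl, with C8 carrying two hydrogens and O4 doubly bonded to it. Nothing else hangs on it. The other partner is `C=[CH:2][N:3]=O`. Here C2 is one end of a vinyl group, and it also carries N3. N3 in turn is doubly bonded to an oxygen, so a nitroso group sits on a vinyl carbon.

The product is `C=[CH:2][CH2:8][O:4][N:3]=O`. I compare it atom by atom. C2 is now joined to C8, so C8-C2 forms. O4 is now joined to N3, so O4-N3 forms. C2 and N3 are no longer neighbours, so C2-N3 breaks. C8-O4 drops to a single bond. In effect the carbonyl unit has slipped in between C2 and N3. The vinyl group and the nitrogen-oxygen double bond are drawn the same on both sides. I leave them alone.

The reacting atoms are C2, N3, O4 and C8. They close a ring of four atoms at the transition state.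

Now my questions. Does all this happen in one go, or is there a stop on the way? Where on the path does the transition state lie? How far have the three bonds come there? How high is the barrier?

I need conventions before I look at anything. On bonding, the bond orders are of Wiberg's kind, in the IAO basis and the charges are IAO charges. On energies, unless something else is named, an energy here is an electronic energy at B3LYP-D3(BJ)/def2-SVP in the gas phase, and a barrier is counted from the complex of the two partners.

The shape of the path comes next. The calculation finds that the path has a single stage. That settles the stop on the way. I can follow one continuous stretch from the reactant end to the product end.

I go to the top of the path. What I want to see there is the four-membered ring: the two contacts that are closing, and the link from C2 to N3 that is opening. In the computed path, at 39% of the stretch of the path in which the bonds change the electronic energy at B3LYP-D3(BJ)/def2-SVP in the gas phase is 47.7 kcal/mol above the complex of the two partners, with C8-C2 at 1.90 Å (bond order 0.52), O4-N3 at 1.97 Å (0.36), C2-N3 at 1.90 Å (0.51). This is the saddle point itself, for the transition state lies at 39% of the stretch of the path in which the bonds change.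

How do the breaking bond and the new carbon-carbon bond compare at that point? By the bond orders, C2-N3 and C8-C2 are about equally far along at the transition state. And where does that place the saddle point between the two ends? Here judged by how far the bond changes have come, the transition state is central.

Now the height. The path's own top is a barrier in electronic energy above the complex of the two partners at B3LYP-D3(BJ)/def2-SVP in the gas phase that comes to 47.7 kcal/mol. A second level on the same geometry yields a barrier in electronic energy above the complex of the two partners at ωB97M-V/def2-TZVP//B3LYP-D3(BJ)/def2-SVP in the gas phase that comes to 52.4 kcal/mol.

I move on to the product end. What I look at now is whether C8 and C2 stand at bonding distance, where O4 stands relative to N3, and how wide the gap between C2 and N3 has become. I also want the energy there, counted from the same complex. Close to the end of the stretch, at 99% of the stretch of the path in which the bonds change the electronic energy at B3LYP-D3(BJ)/def2-SVP in the gas phase is 10.8 kcal/mol above the complex of the two partners, with C8-C2 at 1.51 Å (bond order 1.02), O4-N3 at 1.47 Å (0.92), C2-N3 at 2.67 Å (0.01).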